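Two new bonds have to be made in `FC(F)[C:7]#[N+:4][S-:9].CCO[CH:5]=[C:6](C)C>>CCO[C@@H:5]1[C:7](C(F)F)=[N:4][S:9][C:6]1(C)C`: C7-C5 and S9-C6. C5-C6 drops to a single bond, and C7-N4, drawn triple on the left, is drawn double on the right. The three-atom unit runs from C7 through N4 to S9, with a formal positive charge on N4 and a formal negative charge on S9, and C7 carries the difluoromethyl group. In the alkene, C5 carries the ethoxy group and C6 carries two methyl groups. C7 is joined to C5 and S9 to C6, so a five-membered ring closes, made up of C5, C7, N4, S9 and C6. As drawn, from left to right, this step is a 1,3-dipolar cycloaddition of a nitrile sulfide to an alkene.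

The saddle point and the minima on both sides were optimised at B3LYP-D3(BJ)/def2-SVP. Every other level named here is a single point on those geometries. How high does the saddle point stand above the separated molecules? How far does that number differ from one level to another, and what does the reaction energy come to on the same structures? Unless something else is named, an energy here is an electronic energy at B3LYP-D3(BJ)/def2-SVP in the gas phase, and a barrier is counted from the separated molecules.

The levels are taken one functional after another, and within each functional one basis set after another. The optimisation itself comes with a 2.9 kcal/mol barrier in electronic energy above the separated molecules at B3LYP-D3(BJ)/def2-SVP in the gas phase. A single point on its structures returns a 2.8 kcal/mol barrier in electronic energy above the separated molecules at B3LYP-D3(BJ)/6-31G(d)//B3LYP-D3(BJ)/def2-SVP in the gas phase. The next single point returns a 7.2 kcal/mol barrier in electronic energy above the separated molecules at B3LYP-D3(BJ)/def2-TZVP//B3LYP-D3(BJ)/def2-SVP in the gas phase. Turning to the second functional, the calculation yields a 3.2 kcal/mol barrier in electronic energy above the separated molecules at PBE0-D3(BJ)/def2-SVP//B3LYP-D3(BJ)/def2-SVP in the gas phase. Its companion single point yields a 7.0 kcal/mol barrier in electronic energy above the separated molecules at PBE0-D3(BJ)/def2-TZVP//B3LYP-D3(BJ)/def2-SVP in the gas phase.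

Now the two ends of the path, in the same order. The optimisation comes with a reaction energy of -48.8 kcal/mol in electronic energy between the separate, relaxed molecules of the two sides at B3LYP-D3(BJ)/def2-SVP in the gas phase. The next entry is a reaction energy of -49.7 kcal/mol in electronic energy between the separate, relaxed molecules of the two sides at B3LYP-D3(BJ)/6-31G(d)//B3LYP-D3(BJ)/def2-SVP in the gas phase. Then comes a reaction energy of -44.2 kcal/mol in electronic energy between the separate, relaxed molecules of the two sides at B3LYP-D3(BJ)/def2-TZVP//B3LYP-D3(BJ)/def2-SVP in the gas phase. The second functional opens with a reaction energy of -56.9 kcal/mol in electronic energy between the separate, relaxed molecules of the two sides at PBE0-D3(BJ)/def2-SVP//B3LYP-D3(BJ)/def2-SVP in the gas phase. Its companion single point carries a reaction energy of -53.7 kcal/mol in electronic energy between the separate, relaxed molecules of the two sides at PBE0-D3(BJ)/def2-TZVP//B3LYP-D3(BJ)/def2-SVP in the gas phase.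

What remains is the shift of each barrier against the level of the geometry, again in the same order. To begin with, in electronic energy in the gas phase, the change from B3LYP-D3(BJ)/def2-SVP to B3LYP-D3(BJ)/6-31G(d)//B3LYP-D3(BJ)/def2-SVP moves the barrier, counted from the separated molecules, by 0.1 kcal/mol, which counts as about the same. Next, in electronic energy in the gas phase, the change from B3LYP-D3(BJ)/def2-SVP to B3LYP-D3(BJ)/def2-TZVP//B3LYP-D3(BJ)/def2-SVP raises the barrier, counted from the separated molecules, by 4.3 kcal/mol. For the second functional, in electronic energy in the gas phase, the change from B3LYP-D3(BJ)/def2-SVP to PBE0-D3(BJ)/def2-SVP//B3LYP-D3(BJ)/def2-SVP moves the barrier, counted from the separated molecules, by 0.3 kcal/mol, which counts as about the same. Lastly, in electronic energy in the gas phase, the change from B3LYP-D3(BJ)/def2-SVP to PBE0-D3(BJ)/def2-TZVP//B3LYP-D3(BJ)/def2-SVP raises the barrier, counted from the separated molecules, by 4.1 kcal/mol.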